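A: Here is the step as drawn: `c12n(C)c(C)[c:4]([O-:1])c2C(=O)C(N2[C@H](C)[C@H]2C)=CC1=O.C[CH2:3][Br:6]>>[CH2:3](C)[O:1][c:4]1c(n(c2c1C(C(N1[C@@H]([C@H]1C)C)=CC2=O)=O)C)C.[Br-:6]`. O1-C3 forms and C3-Br6 breaks.

B: What kind of step is that?

A: The step is a halide displacement at carbon by an aryloxide.

B: What sits on the reacting atoms?

A: O1 carries the formal negative charge of the substrate and is bonded to C4, a ring carbon. One neighbour of C4 bears a methyl group, and the other is a ring-fusion carbon. C3 is a methylene carbon bearing Br6 and a methyl group.

B: And the rest of the substrate?

A: A five-membered ring with a methylated nitrogen is fused to a six-membered ring with two carbonyl groups. That six-membered ring also bears a three-membered nitrogen ring, with a methyl group on each of its carbons.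

B: Then these questions are open. How close is O1 to C3 at the transition state, how stretched is C3-Br6 there, and how do O1 and Br6 stand around C3?

A: In the bromoethane the calculation yields C3-Br6 measuring 1.98 Å at the path's start. The optimised transition state shows O1-C3 measuring 2.05 Å and C3-Br6 at 2.48 Å at the saddle point. The product carries O1-C3 at 1.44 Å at the path's product end.

B: And the angle between O1 and Br6 at C3?

A: The optimised geometry shows O1-C3-Br6 at 163° at the transition state.

B: Lengths leave open how much bond is present. What are the bond orders of the two bonds?

A: Here GFN2-xTB gave both the charges and the Wiberg bond orders. The transition state has O1-C3 with a bond order of 0.30 at the saddle point and C3-Br6 with a bond order of 0.52.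

B: What about C4-O1, the bond from the ring to the oxygen?

A: The transition state has C4-O1 with a bond order of 1.35.

B: Which partner gives electrons?

A: The substrate has given up charge at the saddle point, and the bromoethane has taken up charge at the transition state.

B: What is the barrier?

A: Both geometries and energies rest on a neural network potential named OrbMol v2. For the energies, gas-phase free energy (298 K, 1 atm, Grimme's treatment of low modes) is meant, measured from the partners' complex, save where noted. The calculation finds a 15.2 kcal/mol barrier. One starting conformer lies behind the barrier. The potential imitates ωB97M-V with def2-TZVPD.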